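On the left of `O=[c:9]1[o:3][n:6][c:5](-[c:2]2cccc(-c3cccc(F)c3)c2)[o:8]1>>O=[C:9]=[O:3].Fc1cccc(-c2ccc[c:2]([N:6]=[C:5]=[O:8])c2)c1`, the reacting carbon C5 bears a benzene ring through its ring carbon C2, and the reacting carbon C9 bears a carbonyl oxygen. As drawn, from left to right, this step is a loss of carbon dioxide from a dioxazolone to an isocyanate (the Lossen type). The left side is one neutral molecule, built from a five-membered heterocycle and two linked benzene rings. Its ring atoms, read round from the carbonyl carbon, are C9, O3, N6, C5 and O8. O3, N6 and O8 carry no substituent outside the ring. The benzene ring of C2 carries a second benzene ring meta to C2, and this second ring bears a fluorine atom meta to the link between the two rings. The right side holds two neutral molecules. One is carbon dioxide, with C9 as its central carbon and O3 as one of its oxygens. The other is an isocyanate in which N6 is bonded to the ring carbon C2, C5 is the central carbon of the isocyanate group and O8 is its oxygen. One bond is new on the product side: C2-N6 forms. Three bonds are gone: C2-C5 breaks, N6-O3 breaks and C9-O8 breaks. Of the benzene carbons, C2 alone has a bond that forms or breaks. In the drawing, C5-O8 rises to a double bond and O3-C9 rises to a double bond. Energies, geometries and harmonic frequencies alike come from B3LYP-D3(BJ)/def2-SVP, gas phase; in this class one molecule becomes two; each reaction energy is the difference between the separate, relaxed molecules of the two sides: what the product side has, less what the reactant side has. The electronic reaction energy of this step, -41.0 kcal/mol, becomes -43.7 kcal/mol with zero-point energy: the correction amounts to -2.7 kcal/mol. Every vibration keeps some energy even at absolute zero, its zero-point energy; two molecules made from one have fewer vibrations together than the one had. Class aside, over 8,144 computed steps in which one molecule becomes two, none larger than 24 non-hydrogen atoms, the corrections centre on a median of -3.8 kcal/mol, with four in five between -5.0 kcal/mol and -2.4 kcal/mol; for a step whose class is not counted, that gives: electronic reaction energy less 3.8 kcal/mol, margin 1.4 kcal/mol. Narrowed to this class (256 counted steps) the median correction is -2.6 kcal/mol and four in five fall between -2.8 kcal/mol and -2.5 kcal/mol; the step told here stands inside that range. With the class known, take 2.6 kcal/mol off a further step's electronic reaction energy to get the one with zero-point energy, with a margin of 0.2 kcal/mol (how far that range reaches from its median); both margins are on the correction between the two kinds of energy, neither on the level's own error. Here the rule by the count of molecules yields -44.8 kcal/mol and the calculation -43.7 kcal/mol: a gap of 1.1 kcal/mol, inside that rule's margin of 1.4 kcal/mol. The class's rule on this step: -41.0 kcal/mol less 2.6 kcal/mol gives -43.6 kcal/mol, 0.1 kcal/mol from the computed -43.7 kcal/mol, inside the class's margin of 0.2 kcal/mol; on this step the class's rule is the closer of the two.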